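`CCC(=O)c1cc[c:9]([O:8]/[CH:6]=[N:1]/C)nc1`

Both reactants carry the same chain on a pyridine ring. Ring carbon C9 holds oxygen O8, O8 is joined to carbon C6, and C6 is double-bonded to N1, which bears a methyl group. C9 is also bonded to the ring nitrogen. The propanoyl member is drawn as `CCC(=O)c1cc[c:9]([O:8]/[CH:6]=[N:1]/C)nc1>>CCC(=O)c1cc[c:9]([N:1](C)[CH:6]=[O:8])nc1`, and the hydrogen member as `C/[N:1]=[CH:6]/[O:8][c:9]1ccccn1>>C[N:1]([CH:6]=[O:8])[c:9]1ccccn1`.

In both drawings the bond C9-N1 forms and C9-O8 breaks, in the same step. O8-C6 rises to a double bond and C6-N1 drops to a single bond. The ring ends up holding N1, with the methyl group and C6 on that nitrogen.

Where does the one change sit? In the hydrogen member the ring carbon para to C9 bears hydrogen, and in the propanoyl member that carbon bears the propanoyl group. This carbon gains and loses no bond in the step, and it is no neighbour of an atom that does.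

What should so distant a group do? The forecaster pictured the step as a substitution at C9 in which the ring nitrogen would take up negative charge. It reasoned that the ketone carbonyl could relay that charge through the ring onto its own oxygen. The propanoyl member was expected to have the lower barrier, and the forecaster guessed a size for the gap.

Unless the sentence names something else, read every energy as electronic energy at ωB97M-V/def2-TZVP on geometries from B3LYP-D3(BJ)/def2-SVP in the gas phase and every barrier as measured from the reactant at its lowest located minimum. The blind forecast that the propanoyl member would have the lower barrier holds: the barrier in electronic energy above the reactant at its lowest located minimum at ωB97M-V/def2-TZVP//B3LYP-D3(BJ)/def2-SVP in the gas phase for the propanoyl member, 37.6 kcal/mol, is lower than that for the hydrogen member, 39.7 kcal/mol. As to the size of the gap, the blind forecast of 3.0 kcal/mol for the gap by which the propanoyl member would lie below the other, both barriers taken in electronic energy above the reactant at its lowest located minimum at ωB97M-V/def2-TZVP//B3LYP-D3(BJ)/def2-SVP in the gas phase, came out 0.9 kcal/mol too large, which counts as a hit. Set side by side in the calculation, the barrier in electronic energy above the reactant at its lowest located minimum at ωB97M-V/def2-TZVP//B3LYP-D3(BJ)/def2-SVP in the gas phase of the propanoyl member lies 2.1 kcal/mol below that of the hydrogen member. The barrier in electronic energy above the reactant at its lowest located minimum at B3LYP-D3(BJ)/def2-SVP in the gas phase for the hydrogen member, 40.0 kcal/mol, is higher than that for the propanoyl member, 38.5 kcal/mol.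

Now the two transition states, one bond at a time. How close does N1 stand to C9? C9-N1 at the transition state of the hydrogen member, 1.85 Å, is longer than that bond at the transition state of the propanoyl member, 1.80 Å. And how close does O8 stay? C9-O8 at the transition state of the propanoyl member, 1.66 Å, is shorter than that bond at the transition state of the hydrogen member, 1.73 Å.

How far has each of these bonds come along its change? Bond orders are Wiberg bond orders in the IAO basis, at B3LYP-D3(BJ)/def2-SVP. The two members are about the same in the share of its change in bond order that C9-N1 has made and the share of its change in bond order that C9-O8 has made, all at the transition state. Inside the hydrogen member, C9-O8 and C9-N1 are about equally far along at the transition state of the hydrogen member.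

Where does each saddle point stand on the path between its two ends? The transition state is central in both members.

How does the step end? Looking at the two products, the reaction energy in electronic energy between the reactant and the product, each at its lowest located minimum at ωB97M-V/def2-TZVP//B3LYP-D3(BJ)/def2-SVP in the gas phase for the hydrogen member, -22.1 kcal/mol, and that for the propanoyl member, -21.6 kcal/mol, are about the same.

Does the C9-O8 distance at the transition state go along with the barrier in this pair?

In this pair the lower barrier in electronic energy above the reactant at its lowest located minimum at ωB97M-V/def2-TZVP//B3LYP-D3(BJ)/def2-SVP in the gas phase goes with the shorter C9-O8 distance at the transition state.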